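Let us start with the bonds in `C=C[N:9]=[N+:3]=[N-:7].CC(C)C[C:8]#[CH:2]>>C=C[n:9]1[n:3][n:7][c:8](CC(C)C)[cH:2]1`: N9-C2 and N7-C8 have to form, and as drawn nothing has to break. On the left of the board stands the azide, `C=C[N:9]=[N+:3]=[N-:7]`, with the vinyl group on N9, the formal positive charge on N3 in the middle of the chain and the formal negative charge on N7 at its end. Beside it stands the alkyne, `[CH:2]#[C:8]CC(C)C`, where C2 carries the hydrogen and C8 carries the isobutyl group. The step drawn here, read from left to right, is a 1,3-dipolar cycloaddition of an azide to an alkyne.

The product, `C=C[n:9]1[cH:2][c:8](CC(C)C)[n:7][n:3]1`, carries a five-membered ring of three nitrogens and two carbons. The vinyl group stays on N9, the isobutyl group stays on C8, and C2 keeps its hydrogen.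

Now we ask about energy. The saddle point for this step and the minima on both sides were optimised at B3LYP-D3(BJ)/def2-SVP in gas phase. Every other level we bring to the board is a single point on those structures. Two questions are open. How high is the barrier on the way to N9-C2 and N7-C8? And how far does that number differ from level to level?

Before we write down any energy, we fix the convention: unless something else is named, barriers are counted from the separated molecules and given in electronic energy, in the gas phase, at B3LYP-D3(BJ)/def2-SVP.

We take the shifts ahead of the barriers themselves. For the next functional on our list, with the same basis set, going from B3LYP-D3(BJ)/def2-SVP to PBE0-D3(BJ)/def2-SVP//B3LYP-D3(BJ)/def2-SVP, in electronic energy in the gas phase, moves the barrier, counted from the separated molecules, by 0.1 kcal/mol: the two values count as about the same. For a third functional, again with that basis set, going from B3LYP-D3(BJ)/def2-SVP to ωB97X-D/def2-SVP//B3LYP-D3(BJ)/def2-SVP, in electronic energy in the gas phase, raises the barrier, counted from the separated molecules, by 4.3 kcal/mol. The remaining level keeps this third functional and carries the other basis set, and we still count from the level of the geometry: going from B3LYP-D3(BJ)/def2-SVP to ωB97X-D/def2-TZVP//B3LYP-D3(BJ)/def2-SVP, in electronic energy in the gas phase, raises the barrier, counted from the separated molecules, by 8.0 kcal/mol.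

Now the barriers, in that same order of levels. The saddle point of the azide and the alkyne carries a barrier of 14.7 kcal/mol in electronic energy above the separated molecules at B3LYP-D3(BJ)/def2-SVP in the gas phase. Next on the board we write a barrier of 14.6 kcal/mol in electronic energy above the separated molecules at PBE0-D3(BJ)/def2-SVP//B3LYP-D3(BJ)/def2-SVP in the gas phase. Then comes a barrier of 19.0 kcal/mol in electronic energy above the separated molecules at ωB97X-D/def2-SVP//B3LYP-D3(BJ)/def2-SVP in the gas phase. The list of barriers closes with a barrier of 22.7 kcal/mol in electronic energy above the separated molecules at ωB97X-D/def2-TZVP//B3LYP-D3(BJ)/def2-SVP in the gas phase.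

That leaves the other end of the path, with the five-membered ring drawn in the product. How does the energy of the product compare with that of the two starting molecules, level by level? At the level of the geometry we write a reaction energy of -72.0 kcal/mol in electronic energy between the separate, relaxed molecules of the two sides at B3LYP-D3(BJ)/def2-SVP in the gas phase. The next entry is a reaction energy of -81.1 kcal/mol in electronic energy between the separate, relaxed molecules of the two sides at PBE0-D3(BJ)/def2-SVP//B3LYP-D3(BJ)/def2-SVP in the gas phase. Then we have a reaction energy of -78.4 kcal/mol in electronic energy between the separate, relaxed molecules of the two sides at ωB97X-D/def2-SVP//B3LYP-D3(BJ)/def2-SVP in the gas phase. The board ends with a reaction energy of -71.3 kcal/mol in electronic energy between the separate, relaxed molecules of the two sides at ωB97X-D/def2-TZVP//B3LYP-D3(BJ)/def2-SVP in the gas phase.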